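A: The forecaster thought at once of a methyl group moving within one molecule. The structure is `[CH3:3][O:2][N:6](N)[C:1](C)=[O:8]`, and the drawn product is `C/[O+]=C(/C)N(N)[O-]`.

B: Read me the bonds off the drawing.

A: The methyl carbon C3 sits on O2, the oxygen bound to N6. C3-O2 breaks and C3-O8 forms, where O8 is the carbonyl oxygen on C1. The product carries a formal positive charge on O8 and a formal negative charge on O2.

B: And the two oxygens are tied to each other.

A: Yes, through N6 and C1. Counting C3, O2, N6, C1 and O8, the reacting atoms make a ring of five.

B: What did the forecaster make of that ring?

A: The forecaster reasoned that this is a substitution at a saturated methyl carbon, with O8 attacking and O2 leaving. It reasoned that such a substitution would want the incoming atom, the carbon and the leaving atom close to a straight line. A ring of five atoms was expected to force a bent arrangement, and that should push the barrier above that of an untethered methyl transfer.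

B: Anything on the two oxygens themselves?

A: The forecaster judged O2 to be a reasonably good leaving atom. It thought that O8 would be only a moderate nucleophile.

B: And the look of the transition state?

A: The forecaster argued that a charge-separated product without any medium around it should lie above the reactant. From that it inferred that the transition state should look like the product. The old bond to O2 was expected to be largely gone, and the new bond to O8 was expected to be the closer contact of the two.

B: Then start with the geometry. How long is the bond that has to go?

A: In the starting minimum the calculation gives C3-O2 measuring 1.42 Å at the reactant end of the path. At the saddle point it gives C3-O2 measuring 2.14 Å at the transition state. On that distance, the forecast of 2.02 Å for C3-O2 is 0.12 Å shorter than the calculated value and counts as a hit.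

B: And the contact to the carbonyl oxygen?

A: There the calculation finds C3-O8 measuring 2.04 Å. On this length, the forecast of 1.88 Å for C3-O8 is 0.16 Å shorter than the calculated value.

B: Distances are one thing. How much bonding is there in each contact?

A: A word on terms: by bond order is meant the Wiberg bond order in the IAO basis, by charge the IAO charge, at B3LYP-D3(BJ)/def2-SVP. The calculation puts C3-O8 with a bond order of 0.42 at the transition state and C3-O2 with a bond order of 0.43.

B: Translate that into distance travelled along the change.

A: For the new bond, C3-O8 has covered 45% of the way to its product bond order. For the old one, C3-O2 has covered 57% of the way to its product bond order. Over the pair, the two forming and breaking bonds have made 51% of their change in bond order on average.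

B: So where does the saddle point stand on the path?

A: On that question, the blind forecast that the transition state would be late does not hold: the transition state is central.

B: Does the backbone of the ring take part as well?

A: The calculation gives C1-O8 with a bond order of 1.45 at the transition state and N6-C1 with a bond order of 1.29. As for the course of the changes, along the path the bonds change in one stage.

B: And the charge on the leaving oxygen?

A: The calculation has O2 with a charge of -0.31 e at the reactant end of the path and O2 with a charge of -0.48 e at the transition state.

B: Now the energies. From where do you count?

A: The convention: barriers are counted from the minimum at the reactant end of the path; unless something else is named they are given in electronic energy, in the gas phase, at M06-2X/def2-TZVP//B3LYP-D3(BJ)/def2-SVP. Across the whole step the calculation gives a reaction energy of 20.6 kcal/mol in electronic energy between the minima at the two ends of the path at M06-2X/def2-TZVP//B3LYP-D3(BJ)/def2-SVP in the gas phase.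

B: How high is the climb to the five-membered saddle point?

A: The calculation gives a 66.4 kcal/mol barrier in electronic energy above the minimum at the reactant end of the path at M06-2X/def2-TZVP//B3LYP-D3(BJ)/def2-SVP in the gas phase. On the height, the blind forecast of 48.0 kcal/mol for the barrier in electronic energy above the minimum at the reactant end of the path at M06-2X/def2-TZVP//B3LYP-D3(BJ)/def2-SVP in the gas phase lies 18.4 kcal/mol under the calculated value.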